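`F[B-:1](F)([CH2:9][CH:6]=[CH2:5])[N+:4](Cc1ccc(Cl)cc1)=[CH2:2]`

C5-C2 has to form and C9-B1 has to break in `F[B-:1](F)([CH2:9][CH:6]=[CH2:5])[N+:4](Cc1ccc(Cl)cc1)=[CH2:2]>>F[B:1](F)[N:4](Cc1ccc(Cl)cc1)[CH2:2][CH2:5][CH:6]=[CH2:9]`. As drawn, from left to right, this step is a transfer of the allyl group from boron to the imine carbon within the adduct of an allylborane with an imine, over a ring of six, giving an aminoborane.

What else does the drawing demand? In the reactant, B1 carries two fluorines, the allyl chain through C9, and a formal negative charge. N4 carries the chlorobenzyl group and a formal positive charge. C6-C9 rises to a double bond, while C5-C6 and N4-C2 each drop to a single bond. The product as drawn has no formal charges.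

What shape do the reacting atoms take at the saddle point? B1, N4, C2, C5, C6 and C9 form a ring of six atoms, and these lie roughly as in the chair form of cyclohexane.

How high is that saddle point? Unless something else is named, an energy here is an electronic energy at ωB97M-V/def2-TZVP on geometries from B3LYP-D3(BJ)/def2-SVP in the gas phase and a barrier is counted from the reactant at its lowest located minimum. The calculation gives a barrier of 9.4 kcal/mol at ωB97M-V/def2-TZVP//B3LYP-D3(BJ)/def2-SVP in the gas phase, in electronic energy, above the reactant at its lowest located minimum.

From where can the count begin? The step starts from one molecule, and there are no separated partners to consider. A second starting point is the minimum at the reactant end of the path. Counting from there yields a barrier of 9.4 kcal/mol at ωB97M-V/def2-TZVP//B3LYP-D3(BJ)/def2-SVP in the gas phase, in electronic energy, above the minimum at the reactant end of the path.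

What do other levels make of the same structures? One set of structures, the saddle point and the minima on both sides as optimised at B3LYP-D3(BJ)/def2-SVP, gives a barrier in electronic energy above the reactant at its lowest located minimum in the gas phase of 5.6 kcal/mol at B3LYP-D3(BJ)/def2-SVP, 6.3 kcal/mol at B3LYP/6-31G(d), 7.3 kcal/mol at B3LYP-D3(BJ)/def2-TZVP, 8.8 kcal/mol at ωB97X-D/6-311+G(d,p) and 9.4 kcal/mol at ωB97M-V/def2-TZVP.

How does each compare with the level of the geometries? Set against B3LYP-D3(BJ)/def2-SVP, B3LYP/6-31G(d)//B3LYP-D3(BJ)/def2-SVP moves the barrier, counted from the reactant at its lowest located minimum, by 0.7 kcal/mol: the two values count as about the same; both barriers are in electronic energy in the gas phase. In the next comparison, set against B3LYP-D3(BJ)/def2-SVP, B3LYP-D3(BJ)/def2-TZVP//B3LYP-D3(BJ)/def2-SVP raises the barrier, counted from the reactant at its lowest located minimum, by 1.7 kcal/mol; both barriers are in electronic energy in the gas phase. In the third, set against B3LYP-D3(BJ)/def2-SVP, ωB97X-D/6-311+G(d,p)//B3LYP-D3(BJ)/def2-SVP raises the barrier, counted from the reactant at its lowest located minimum, by 3.2 kcal/mol; both barriers are in electronic energy in the gas phase.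

What does a solvent around the molecule do to the barrier? Two solvents are at hand, with two models for each. For the first solvent, the barrier, counted from the reactant at its lowest located minimum, rises by 2.3 kcal/mol on the way from the gas phase into a conductor-like polarizable continuum model of acetonitrile, at B3LYP-D3(BJ)/def2-SVP, in electronic energy. With its second model, the barrier, counted from the reactant at its lowest located minimum, rises by 2.3 kcal/mol on the way from the gas phase into the SMD (solvation model based on density) continuum model of acetonitrile, at B3LYP-D3(BJ)/def2-SVP, in electronic energy. For the other solvent, the barrier, counted from the reactant at its lowest located minimum, rises by 1.2 kcal/mol on the way from the gas phase into a conductor-like polarizable continuum model of toluene, at B3LYP-D3(BJ)/def2-SVP, in electronic energy. With its second model, the barrier, counted from the reactant at its lowest located minimum, moves by 1.0 kcal/mol on the way from the gas phase into the SMD (solvation model based on density) continuum model of toluene, at B3LYP-D3(BJ)/def2-SVP, in electronic energy: the two values count as about the same.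

Where does the step lead? The path ends at `C=CCCN(Cc1ccc(Cl)cc1)B(F)F`. The step has a -24.7 kcal/mol reaction energy at B3LYP-D3(BJ)/def2-SVP in the gas phase, in electronic energy, between the minima at the two ends of the path. The calculation finds a -25.3 kcal/mol reaction energy at ωB97M-V/def2-TZVP//B3LYP-D3(BJ)/def2-SVP in the gas phase, in electronic energy, between the minima at the two ends of the path.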